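`COC(=O)[CH:2]=[N+:7]=[N-:8].C/[N:4]=[CH:5]/CCC#N`

Ring to keep in view: five atoms, C2, N7, N8, N4 and C5. The reaction as drawn: `COC(=O)[CH:2]=[N+:7]=[N-:8].C/[N:4]=[CH:5]/CCC#N>>COC(=O)[C@H:2]1[N:7]=[N:8][N:4](C)[C@H:5]1CCC#N`. As drawn, from left to right, this step is a 1,3-dipolar cycloaddition of a diazo compound to an imine.

The left partner is methyl diazoacetate, with a chain of C2, N7 and N8 that carries a formal plus charge on N7 and a formal minus charge on N8. C2 bears the methyl ester group and one hydrogen, and C2-N7 is drawn as a double bond. The right partner is an imine with a double bond between C5 and N4. A methyl group sits on N4, and C5 bears a two-carbon chain ending in the cyano group; these two stand on opposite sides of the double bond as drawn. The product is one neutral molecule, a five-membered ring with three nitrogens in a row. Each new bond joins an end of the diazo chain to an end of the imine double bond, carbon to carbon and nitrogen to nitrogen: C2-C5 forms, and N8-N4 forms. C2-N7 drops to a single bond, and C5-N4 drops to a single bond. The formal charges on N7 and N8 are gone from the product. C2 and C5 are stereocentres in the product, each drawn with a defined configuration, and neither is a stereocentre in the reactants.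

Everything here is at B3LYP-D3(BJ)/def2-SVP in the gas phase, the geometries and harmonic frequencies too; throughout this class two molecules become one; both reaction energies are differences between the separate, relaxed molecules of the two sides, product side less reactant side; each species counts as an ideal gas at 1 atm, 298.15 K. This step's reaction energy: -18.2 kcal/mol in electronic energy, 0.2 kcal/mol in free energy; the correction is +18.4 kcal/mol. Two molecules end as one, so free motion has turned into vibration: the entropy term alone comes to +14.7 kcal/mol; beside the entropy term stands +3.7 kcal/mol of zero-point energy and thermal enthalpy. Taking every class together, over 22,021 computed steps in which two molecules become one, none larger than 28 non-hydrogen atoms, the corrections centre on a median of +18.1 kcal/mol, with four in five between +16.1 kcal/mol and +19.7 kcal/mol; so a step of no known class is estimated by its electronic reaction energy plus 18.1 kcal/mol, with 2.0 kcal/mol as the margin. That count is mostly of cycloadditions, though, and a whole class of any kind can lie outside its margin, often at about 15 kcal/mol. In this class by itself 68 steps are counted: a median correction of +18.6 kcal/mol, with four in five from +17.5 kcal/mol to +19.5 kcal/mol; this step lies inside that range. Knowing the class sharpens the estimate: add 18.6 kcal/mol to the electronic reaction energy of a further step to reach the one in free energy, margin 1.1 kcal/mol, as far as that range reaches from the median; it is the correction's spread that the margin measures: how accurate the reaction energy is at this level is another matter. This step by the coarser rule: -0.1 kcal/mol, against 0.2 kcal/mol from the calculation, a gap of 0.3 kcal/mol, inside that rule's margin of 2.0 kcal/mol. By the class's median, -18.2 kcal/mol plus 18.6 kcal/mol, the estimate for this step is 0.4 kcal/mol: a gap of 0.2 kcal/mol to the computed 0.2 kcal/mol, inside the class's margin of 1.1 kcal/mol; of the two the class's rule lands nearer.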